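How high is the barrier of this step, and what does its transition state look like?

Let us start with what the forecaster could see, and what it could not. It could see the structures, the list of bonds that change, the level, the medium and the question, and it could see no number of the calculation: no energy, no length, no bond order. So you and the forecaster begin from the same drawing, and we should read that drawing slowly.

The step as drawn is `C[C:6]1=[C:1](c2ccco2)[CH2:5][C:3](=[O:7])[CH2:9]1>>C[C:6]([C:1](c1ccco1)=[CH2:5])=[CH2:9].[C-:3]#[O+:7]`.

The step drawn here, read from left to right, is a cheletropic loss of carbon monoxide from a cyclic ketone to a diene.

Read the ring on the left. It has five atoms: C1, C5, C3, C9 and C6. C3 is the carbonyl carbon, doubly bonded to O7, and it stands between the two methylene carbons C5 and C9. The double bond of the ring joins C1 to C6. C1 bears the furan ring and C6 bears a methyl group. On the right, C3 and O7 stand alone as carbon monoxide, and the remaining atoms form an open chain. Now compare the two sides bond by bond. C5-C3 breaks and C9-C3 breaks. C5-C1 rises to a double bond, C6-C9 rises to a double bond, and C1-C6 drops to a single bond. C3-O7 is drawn double on the left and triple on the right.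

From there the forecaster began to reason. The forecaster reasoned that the two carbon-carbon single bonds to C3 would have to stretch before the new double bonds could take over. It thought that breaking both would be costly. It expected the compensation from the diene and from the carbon-oxygen triple bond to arrive late along the path. It judged that the furan ring on C1 and the methyl group on C6 would lower the barrier only slightly, since they sat on the alkene and not on the breaking bonds. It reasoned that the furan ring should stabilise partial radical character at C1 better than the methyl group could at C6. The forecaster concluded that C5-C3 should be somewhat more broken than C9-C3 at the transition state. Finally it reasoned that both bonds would be stretched far beyond their normal length with the fragments still unseparated, and it concluded that the transition state should be central.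

Now we can open the calculation, beginning with the energy. Barriers are counted from the reactant at its lowest located minimum; unless something else is named they are given in free energy (harmonic, 1 M), in the gas phase, at ωB97M-V/def2-TZVP//B3LYP-D3(BJ)/def2-SVP. For this step the calculation gives a barrier in free energy (harmonic, 1 M) above the reactant at its lowest located minimum at ωB97M-V/def2-TZVP//B3LYP-D3(BJ)/def2-SVP in the gas phase that comes to 57.1 kcal/mol. The blind forecast of 47.0 kcal/mol for the barrier in free energy (harmonic, 1 M) above the reactant at its lowest located minimum at ωB97M-V/def2-TZVP//B3LYP-D3(BJ)/def2-SVP in the gas phase lies 10.1 kcal/mol under the calculated value.

Next come the two bonds to C3. The path begins with C5-C3 measuring 1.53 Å at the reactant end of the path and C9-C3 measuring 1.53 Å. The optimised saddle point has C5-C3 measuring 2.05 Å at the transition state. The forecast of 2.18 Å for C5-C3 is 0.13 Å longer than the calculated value and counts as a hit. On the other side of C3, the same structure shows C9-C3 measuring 2.22 Å. The forecast of 2.08 Å for C9-C3 is 0.14 Å shorter than the calculated value and counts as a hit.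

Lengths are one measure, and bond orders let us look at every changing bond at once. The charges are IAO charges and the bond orders are of Wiberg's kind, in the IAO basis, at B3LYP-D3(BJ)/def2-SVP. The two bonds that break carry a bond order of 0.45 for C5-C3 at the transition state and a bond order of 0.35 for C9-C3. Along C5-C1 and C6-C9 the structure shows a bond order of 1.34 for C5-C1 and a bond order of 1.47 for C6-C9. Between C1 and C6 stands a bond order of 1.30 for C1-C6, and the departing unit has a bond order of 2.25 for C3-O7. On C3, the carbon that leaves with O7, the path runs from a charge of 0.40 e on C3 at the reactant end of the path to a charge of 0.20 e on C3 at the transition state.

How far have the breaking bonds come? C5-C3 stands at 54% of its change in bond order, and C9-C3 stands at 64% of its change in bond order. So the forecast that C5-C3 would be the more broken bond does not hold: C9-C3 is further along. On average the two breaking bonds stand at 59% of their change in bond order. The calculation also assigns a synchronicity of 0.91 at the transition state. The path has a single stage. On the position of the saddle point along that path, the blind forecast that the transition state would be central holds: the transition state is central.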